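Start with the frontier orbitals of the two molecules on your page: partner A is `N#Cc1ccc([N:5]=[N+:6]=[N-:3])cc1`, which bears N3, N5 and N6, and partner B is `[CH:9]1=[CH:4]OCC1`, which bears C4 and C9. For partner A, the calculation places the HOMO of partner A at -6.9 eV at B3LYP-D3(BJ)/def2-SVP and the LUMO of partner A at -2.1 eV at B3LYP-D3(BJ)/def2-SVP. Partner B has the HOMO of partner B at -5.8 eV at B3LYP-D3(BJ)/def2-SVP and the LUMO of partner B at 0.8 eV at B3LYP-D3(BJ)/def2-SVP. Which filled orbital and which empty orbital lie closest? The gap from the HOMO of partner B to the LUMO of partner A at B3LYP-D3(BJ)/def2-SVP, 3.7 eV, is smaller than the gap from the HOMO of partner A to the LUMO of partner B at B3LYP-D3(BJ)/def2-SVP, 7.7 eV.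

Now write out the step: `N#Cc1ccc([N:5]=[N+:6]=[N-:3])cc1.C1C[CH:9]=[CH:4]O1>>N#Cc1ccc([N:5]2[N:6]=[N:3][C@H:9]3CCO[C@@H:4]23)cc1`. The step drawn here, read from left to right, is a 1,3-dipolar cycloaddition of an azide to an alkene.

What has to change? Two bonds form, N5-C4 and N3-C9, and a ring of five atoms closes. C4-C9 drops to a single bond, and so does N5-N6. Now check the neighbours. C4 carries the ring oxygen, C9 carries a methylene group of the ring, and N5 carries the benzene ring with its cyano group, while N3 is the open end of the azide.

To follow the bonds, you need one definition: by bond order is meant the Wiberg bond order in the IAO basis, by charge the IAO charge, at B3LYP-D3(BJ)/def2-SVP. Which new bond moves first, and how far has each come at the transition state? The optimised structure has 2.38 Å for N5-C4 and 2.07 Å for N3-C9 at the transition state. The bond order of N5-C4 at the transition state, 0.19, is smaller than that of N3-C9, 0.39. In terms of progress, N5-C4 has made 20% of its change in bond order at the transition state, and N3-C9 has made 39% of its change in bond order. Along the path N3-C9 changes before N5-C4. Along the path the bonds change in one stage, and the transition state is early.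

And the two bonds that drop to single bonds? The same structure has a C4-C9 bond order of 1.45 at the transition state and an N5-N6 bond order of 1.37. Which partner gives electrons? Partner B has given up 0.23 e of charge at the transition state, and partner A has taken up 0.23 e of charge at the transition state.

Now for the energies: energies are given in electronic energy at ωB97M-V/def2-TZVP//B3LYP-D3(BJ)/def2-SVP in the gas phase and a barrier is counted from the complex of the two partners, unless something else is named. How high is the climb? You get a 19.1 kcal/mol barrier above the complex of the two partners, in electronic energy at ωB97M-V/def2-TZVP//B3LYP-D3(BJ)/def2-SVP in the gas phase.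

What does it cost to bend each partner into shape? The electronic distortion energy of partner A at B3LYP-D3(BJ)/def2-SVP in the gas phase, 21.9 kcal/mol, is larger than that of partner B, 5.3 kcal/mol. Against that cost stands an electronic interaction energy of -19.4 kcal/mol between the two distorted partners at the transition state at B3LYP-D3(BJ)/def2-SVP in the gas phase.

And where does the step end? The path closes with a reaction energy that comes to -34.1 kcal/mol between the minima at the two ends of the path, in electronic energy at ωB97M-V/def2-TZVP//B3LYP-D3(BJ)/def2-SVP in the gas phase.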